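`FC(F)(F)/[CH:8]=[CH:6]/[O:7][CH2:3][C:2]#[CH:1]>>FC(F)(F)[C@H:8]([CH:1]=[C:2]=[CH2:3])[CH:6]=[O:7]` and `CCOC(=O)/[CH:8]=[CH:6]/[O:7][CH2:3][C:2]#[CH:1]>>CCOC(=O)[C@H:8]([CH:1]=[C:2]=[CH2:3])[CH:6]=[O:7]`.

Taken from left to right as drawn, the one reaction is a propargyl Claisen-type [3,3]-sigmatropic rearrangement to an allene and so is the other.

Both the trifluoromethyl member and the ethoxycarbonyl member have one and the same reacting chain of six atoms: C1, C2, C3, O7, C6 and C8, in that sequence on the left-hand side. There each reactant is an open-chain ether: O7 links the methylene carbon C3, which carries the terminal alkyne C2 and C1, to the alkene carbon C6, whose double-bond partner is C8. On the right-hand side each product is an aldehyde that also holds an allene: C6 and O7 make up the aldehyde group, C1, C2 and C3 the allene, and C8 bears both of these units. The new bond is C8-C1, and O7-C3 is lost. C6-O7 rises to a double bond, C3-C2 rises to a double bond, and C8-C6 drops to a single bond. C2-C1, drawn triple on the left-hand side, is drawn double on the right-hand side. The one group that is changed is the substituent on C8: trifluoromethyl in the one member, ethoxycarbonyl in the other. On both sides that group is bonded directly to C8, an atom whose bonds change.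

Lower means further towards the negative; at 1.0 kcal/mol or less apart, two reaction energies are too close to call; right-hand side less left-hand side, taken between the reactant and the product, each at its lowest located minimum: that is either member's reaction energy; reactants and products keep the structures optimised at B3LYP-D3(BJ)/def2-SVP, at whichever level their energy is computed; gas phase and electronic energy are common to the four reaction energies. At M06-2X/def2-TZVP the reaction energy of the trifluoromethyl member is -16.4 kcal/mol and that of the ethoxycarbonyl member -12.4 kcal/mol: the trifluoromethyl member is lower in reaction energy by 4.0 kcal/mol. The trifluoromethyl member's reaction energy at ωB97M-V/def2-TZVP amounts to -19.3 kcal/mol, the ethoxycarbonyl member's to -15.7 kcal/mol; the difference comes to 3.6 kcal/mol, and the lower value belongs to the trifluoromethyl member. The difference, the ethoxycarbonyl member's reaction energy less the trifluoromethyl member's, is itself a reaction energy: that of a formal exchange, the ethoxycarbonyl member's reaction run forwards and the trifluoromethyl member's run backwards. From M06-2X/def2-TZVP to ωB97M-V/def2-TZVP, -2.9 kcal/mol is the shift of the trifluoromethyl member's reaction energy and -3.3 kcal/mol that of the ethoxycarbonyl member's; that takes the difference from +4.0 kcal/mol to +3.6 kcal/mol: a change of 0.4 kcal/mol. From 54 reactions of this class 79 pairs were formed and counted: 0.3 kcal/mol is the median size of a difference's change, 3.3 kcal/mol that of a reaction energy's shift; in eight pairs out of ten the change is 0.5 kcal/mol or less; a lower member is named at M06-2X/def2-TZVP in 70 pairs; at ωB97M-V/def2-TZVP that member stays lower in 69, gives way in none, and the call is too close in 1; this pair is part of that count. If the pair is a new one of this class, the difference at M06-2X/def2-TZVP serves as the estimate at ωB97M-V/def2-TZVP, to within 0.5 kcal/mol eight times out of ten; in 69 of the 70 ranked pairs the lower member stays the same; for a single reaction energy the median shift is 3.3 kcal/mol, two times the difference's 0.3 kcal/mol or more; the accuracy of either level is not what these counts test. This pair: a change of 0.4 kcal/mol in the difference, within the 0.5 kcal/mol that covers eight pairs in ten; the trifluoromethyl member stays the lower member, at M06-2X/def2-TZVP and at ωB97M-V/def2-TZVP.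

How often such an estimate holds was counted on some computed cases of the class; for further cases it may hold less often.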